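In `Cl[c:9]1o[cH:2][cH:4][cH:1]1.CC(=O)OC[CH:7]=[O:6]>>CC(=O)OC[C@H:7]1[C@H:2]2O[C@:9](Cl)([CH:1]=[CH:4]2)[O:6]1`, chlorine sits on C9 of the five-membered ring, next to the ring oxygen, and C2 on the other side of that oxygen bears hydrogen. The aldehyde carbon C7 carries an acetoxymethyl group and a double bond to O6. Two bonds form, C2-C7 and C9-O6, which leaves C9 bearing chlorine and two oxygens. C4-C1 rises to a double bond, and C2-C4, C1-C9 and C7-O6 each drop to a single bond. As drawn, from left to right, this step is a hetero-Diels-Alder reaction of a diene with a heterodienophile.

The forecaster reasoned that cycloaddition destroys the stabilisation of the ring. It reasoned that a carbonyl group is a poor dienophile because its carbon-oxygen double bond is strong. The chlorine on C9 was thought to weaken the diene at the very atom bonding to oxygen. Each point should push the barrier up. The forecaster reasoned that the new carbon-oxygen and carbon-carbon single bonds would be traded against the carbon-oxygen pi bond and the stabilisation of the ring. It reasoned that the two oxygens and the chlorine at C9 would offset only part of the cost of the new framework. The forecaster expected a slightly negative reaction energy.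

For the energies that come next, unless the sentence names something else, read every energy as electronic energy at ωB97M-V/def2-TZVP on geometries from B3LYP-D3(BJ)/def2-SVP in the gas phase and every barrier as measured from the separated molecules. This step's numbers are for its exo transition state, which lies above the endo one. Over the saddle point the climb comes to a barrier of 22.2 kcal/mol in electronic energy above the separated molecules at ωB97M-V/def2-TZVP//B3LYP-D3(BJ)/def2-SVP in the gas phase. The blind forecast of 31.0 kcal/mol for the barrier in electronic energy above the separated molecules at ωB97M-V/def2-TZVP//B3LYP-D3(BJ)/def2-SVP in the gas phase proved 8.8 kcal/mol too high.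

A second starting point is the complex of the two partners, and there the path faces a barrier of 25.8 kcal/mol in electronic energy above the complex of the two partners at ωB97M-V/def2-TZVP//B3LYP-D3(BJ)/def2-SVP in the gas phase. Counted from the complex of the two partners the barrier in electronic energy at B3LYP-D3(BJ)/def2-SVP in the gas phase is 5.3 kcal/mol higher than counted from the separated molecules. Keep basis-set superposition in mind: with a double-zeta basis, partners that sit close use each other's basis functions, so the complex and the saddle point both come out a few kcal/mol too low relative to the separated molecules.

Turning to the level of theory, one set of structures, the saddle point and the minima on both sides as optimised at B3LYP-D3(BJ)/def2-SVP, gives a barrier in electronic energy above the separated molecules in the gas phase of 20.2 kcal/mol at B3LYP-D3(BJ)/def2-SVP, 23.9 kcal/mol at M06-2X/def2-TZVP, 16.8 kcal/mol at PBE0-D3(BJ)/def2-SVP and 22.2 kcal/mol at ωB97M-V/def2-TZVP. In the calculation, in electronic energy in the gas phase, the change from B3LYP-D3(BJ)/def2-SVP to M06-2X/def2-TZVP//B3LYP-D3(BJ)/def2-SVP raises the barrier, counted from the separated molecules, by 3.7 kcal/mol. On the other side, in electronic energy in the gas phase, the change from B3LYP-D3(BJ)/def2-SVP to PBE0-D3(BJ)/def2-SVP//B3LYP-D3(BJ)/def2-SVP lowers the barrier, counted from the separated molecules, by 3.4 kcal/mol.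

The step ends on a 0.8 kcal/mol reaction energy in electronic energy between the minima at the two ends of the path at ωB97M-V/def2-TZVP//B3LYP-D3(BJ)/def2-SVP in the gas phase. The same path shows a 7.0 kcal/mol reaction energy in electronic energy between the minima at the two ends of the path at B3LYP-D3(BJ)/def2-SVP in the gas phase. The separate molecules give a -3.4 kcal/mol reaction energy in electronic energy between the separate, relaxed molecules of the two sides at ωB97M-V/def2-TZVP//B3LYP-D3(BJ)/def2-SVP in the gas phase. The blind forecast of -4.0 kcal/mol for the reaction energy in electronic energy between the separate, relaxed molecules of the two sides at ωB97M-V/def2-TZVP//B3LYP-D3(BJ)/def2-SVP in the gas phase proved 0.6 kcal/mol too low, which counts as a hit.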